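Bonds first, I tell myself, and I put the step down where I can read it. `[Au+:1]<-1(<-[P](c2c(cccc2)-c2ccccc2)(C(C)(C)C)C(C)(C)C)<-[CH:5]#[C:4]1CN[C:2]([C@@H]1Nc2c(ccc(Cl)c2)C(=O)C1)=[O:3]>>[Au:1](/[CH:5]=[C:4]1\C[NH+]=[C:2]([C@H]2CC(=O)c3ccc(Cl)cc3N2)[O:3]1)<-[P](c1ccccc1-c1ccccc1)(C(C)(C)C)C(C)(C)C`. By the drawing, C4-O3 forms, and Au1-C4 breaks. I trace the atoms around those labels. What happens here is the closure of a five-membered ring by an amide oxygen on a gold-bound alkyne. I look at the metal next. In the starting complex Au1 carries a biphenylyl di-tert-butylphosphine. Besides the phosphorus, Au1 has C5 and C4 in a side-on hold, and C5 is the terminal alkyne carbon with its hydrogen. C4 carries a methylene group. That methylene sits on the amide nitrogen, and the nitrogen sits on C2, which bears O3. C2 also carries a chlorinated quinolinone, a ketone-bearing ring fused to a benzene ring. I leave that part aside. In the drawn end, Au1 sits on C5 alone, O3 sits on C4 in the new ring, and the nitrogen carries a hydrogen and a positive charge. Now my questions. How far along is C4-O3 at the saddle? How much of Au1-C4 is left there? Does the metal slide onto C5? What do C5-C4 and O3-C2 do meanwhile? What does the step cost? The geometries and energies were computed with OrbMol v2 (a neural network potential). C4-O3 is 2.04 Å at the transition state and 1.49 Å at the end. Au1-C4 comes to 2.73 Å at the saddle, against 2.28 Å at the start and 2.95 Å at the end. Au1-C5 runs from 2.26 Å through 2.12 Å at the saddle to 2.06 Å. At the start the angle Au1-C5-C4 is 75°, at the saddle point 105°, at the end 121°. At the saddle point C5-C4 measures 1.25 Å; it is 1.22 Å at the start and 1.31 Å at the end. At the saddle point O3-C2 comes to 1.24 Å; it is 1.21 Å at the start and 1.28 Å at the end. That settles the shape, and I turn to the cost. OrbMol v2 approximates ωB97M-V/def2-TZVPD; a small network taught at that level on similar steps corrected its electronic energies. The whole carries one positive charge in all, and the counterion was left out. The measure is gas-phase electronic energy, from the first minimum. I write down a saddle point 7.6 kcal/mol above the start. The barrier belongs to one initial conformer. Counted from the start, the final form is 2.4 kcal/mol lower. I add 10.0 kcal/mol for the reverse step.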